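`CCOC(=O)[C:6]#[N+:1][O-:4].COC[C:8]#[CH:7]`

The ester group sits on C6, the carbon of the nitrile oxide, and the methoxymethyl group sits on C8, the inner carbon of the alkyne, while the terminal carbon C7 carries a hydrogen: `CCOC(=O)[C:6]#[N+:1][O-:4].COC[C:8]#[CH:7]>>CCOC(=O)[c:6]1[n:1][o:4][cH:7][c:8]1COC`.

The step drawn here, read from left to right, is a 1,3-dipolar cycloaddition of a nitrile oxide to an alkyne.

Which molecules stand on the two sides? On the left stand two. One is `CCOC(=O)[C:6]#[N+:1][O-:4]`, an ethyl ester in which C6 is triple-bonded to N1, with a formal positive charge on N1 and a formal negative charge on O4. The other is `[CH:7]#[C:8]COC`, a methyl ether that ends in the triple bond between C8 and C7. On the right stands one molecule, `CCOC(=O)[c:6]1[n:1][o:4][cH:7][c:8]1COC`, with no formal charges, built round a five-membered ring of C6, N1, O4, C7 and C8.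

Which bonds are new? Two bonds form. C6-C8 joins the two substituted carbons, and O4-C7 joins the oxygen to the carbon that carries the hydrogen.

Which bonds are gone? No bond breaks outright as drawn, as each pair of atoms that was bonded on the left is still bonded on the right. What is gone is the triple bond of each reactant: the link between C6 and N1 and the link between C8 and C7 both stand in the product as bonds of the ring.

Everything here is at B3LYP-D3(BJ)/def2-SVP in the gas phase, the geometries and harmonic frequencies too; throughout this class two molecules become one; the two reaction energies told here are taken between the separate, relaxed molecules of the two sides, as the product side's energy less the reactant side's; free energies are for ideal gases at 298.15 K, each species at 1 atm. For this step the calculation gives a reaction energy of -84.8 kcal/mol in electronic energy and of -66.5 kcal/mol in free energy: its correction is +18.3 kcal/mol. By itself the entropy term is +14.9 kcal/mol: of two molecules' translation and rotation only one molecule's is left in the product; beside the entropy term stands +3.4 kcal/mol of zero-point energy and thermal enthalpy. Class aside, over 22,021 computed steps in which two molecules become one, none larger than 28 non-hydrogen atoms, the middle one of the corrections is +18.1 kcal/mol; four in five stay between +16.1 kcal/mol and +19.7 kcal/mol; for a step whose class is not counted, that gives: electronic reaction energy plus 18.1 kcal/mol, margin 2.0 kcal/mol. That margin comes from the classes counted, most of them cycloadditions, and does not hold for every class: many steps that join two molecules add only about 15 kcal/mol. Among 231 counted steps of this class the median correction is +18.6 kcal/mol; +17.1 kcal/mol to +20.4 kcal/mol holds four in five; this step's own correction lies inside that range. To estimate the reaction energy in free energy of a further step of this class, add 18.6 kcal/mol to its electronic reaction energy and allow 1.8 kcal/mol, as far as that range reaches from the median; such a margin covers the correction alone and says nothing of how accurate either reaction energy is. Here the rule by the count of molecules yields -66.7 kcal/mol and the calculation -66.5 kcal/mol: a gap of 0.2 kcal/mol, inside that rule's margin of 2.0 kcal/mol. The class's rule on this step: -84.8 kcal/mol plus 18.6 kcal/mol gives -66.2 kcal/mol, 0.3 kcal/mol from the computed -66.5 kcal/mol, inside the class's margin of 1.8 kcal/mol; of the two the rule by the count of molecules lands nearer.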